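Read as drawn, `C[Si](C)(C)[C:9](/[CH:2]=[CH:6]\[CH:10]=[CH:3]/[CH3:5])=[CH:8]\Cl>>C[Si](C)(C)/[C:9](=[CH:2]/[CH:6]=[CH:10]\[CH:3]=[CH2:5])[CH2:8]Cl` has a trimethylsilyl group on C9 and a chlorine on C8, and C8 bears one hydrogen beside that chlorine. C9 is also bonded to C2. At the other end of the chain stands C5, a methyl group on C3, and H5 is one of its three hydrogens.

The step drawn here, read from left to right, is a [1,7]-sigmatropic hydrogen shift.

What is the reactant? It is an open chain of seven carbons, running C5, C3, C10, C6, C2, C9, C8. Three double bonds lie along it: C3-C10, C6-C2 and C9-C8. Single bonds separate them, at C10-C6 and C2-C9, and C5-C3 joins the methyl group to the chain. C3, C10, C6 and C2 each bear one hydrogen.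

Which bonds to hydrogen change? H5-C5 breaks and H5-C8 forms. C5 and C8 are the two ends of the chain, and five carbons lie between them: C3, C10, C6, C2 and C9.

What happens along the carbon chain? All seven carbons stay joined in the same sequence, and only bond orders change. C5-C3 rises to a double bond, C10-C6 rises to a double bond and C2-C9 rises to a double bond. C3-C10 drops to a single bond, C6-C2 drops to a single bond and C9-C8 drops to a single bond.

What is new in the product? In `[CH2:5]=[CH:3]/[CH:10]=[CH:6]\[CH:2]=[C:9](/[CH2:8]Cl)[Si](C)(C)C`, C5 is a methylene end bearing two hydrogens, and C8 bears the chlorine and two hydrogens, the former H5 among them. The trimethylsilyl group remains on C9.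

Both barriers are electronic energies in the gas phase, counted from the reactant at its lowest located minimum, on geometries from B3LYP-D3(BJ)/def2-SVP.

This step's barrier is 23.9 kcal/mol at B3LYP/def2-SVP and 21.1 kcal/mol at B3LYP-D3(BJ)/def2-SVP: it moves by -2.8 kcal/mol.

For that change the class's median is -2.3 kcal/mol over 151 steps computed alike; eight of ten lie between -5.0 kcal/mol and -0.9 kcal/mol; this step lies inside that span.

What to allow for on a next step of this class computed alike: 2.7 kcal/mol around the barrier at B3LYP/def2-SVP with the class's median added, as in eight of ten or more of these steps.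

For this step too the sum came within the allowance: 21.6 kcal/mol, 0.5 kcal/mol from its barrier at B3LYP-D3(BJ)/def2-SVP. This step's barrier is better taken from ωB97M-V/def2-TZVP, which on the same geometries gives 28.4 kcal/mol.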